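`C1O[CH2:6][CH2:7][C@@H:2]1[OH:8]`

The bonds to be made and broken, at H8, H6, C2, C6, C7 and O8, are read from the drawn reaction `C1O[CH2:6][CH2:7][C@@H:2]1[OH:8]>>[H][H].C(O[CH:6]=[CH2:7])[CH:2]=[O:8]`. In this step a hydrogen-hydrogen bond forms, a carbon-carbon bond breaks, a carbon-hydrogen bond breaks, a hydrogen-oxygen bond breaks, a carbon-carbon single bond becomes a double bond and a carbon-oxygen single bond becomes a double bond; the steps of its class, steps that start from one molecule, taken from two public data sets and computed anew, all share this pattern of bonds between the same elements. The sorting looks at the changing bonds and at which of them share an atom, at nothing beyond in the molecule; the members hold up to 8 non-hydrogen atoms. The reactant `[OH:8][C@H:2]1[CH2:7][CH2:6]OC1` is a saturated five-membered ring of four carbon atoms and one oxygen atom, a tetrahydrofuran with a hydroxyl group on the ring. The ring oxygen is bonded to C6 and to an unlabelled methylene carbon; C6 is bonded to C7, C7 to C2, and C2 to that same methylene carbon. C2 carries one hydrogen and O8, the hydroxyl oxygen, which bears H8. C6 and C7 are methylene carbons, and H6 is one of the two hydrogens on C6. The C6-H6 bond breaks, the O8-H8 bond breaks, and the H8-H6 bond forms, giving molecular hydrogen, `[H][H]`. The C2-C7 bond breaks, which opens the ring. The C7-C6 bond rises to a double bond, and the O8-C2 bond rises to a double bond. The open-chain product `[CH2:7]=[CH:6]OC[CH:2]=[O:8]` has a vinyl ether at C6 and C7 and an aldehyde at C2. At the saddle point H8, O8, C2, C7, C6 and H6 form a ring of six atoms. Geometries from B3LYP-D3(BJ)/def2-SVP; on them electronic energies in the gas phase, barriers from the minimum at the reactant end of the path. From B3LYP-D3(BJ)/def2-SVP to ωB97M-V/def2-TZVP this step's barrier goes from 77.0 kcal/mol to 84.3 kcal/mol: by +7.3 kcal/mol. Eight of ten of the 42 steps of its class computed alike show a move between +7.9 kcal/mol and +10.5 kcal/mol, with a median of +9.6 kcal/mol: this step lies under the lower end of that span. For a next step computed alike expect the barrier at ωB97M-V/def2-TZVP within 1.7 kcal/mol of its barrier at B3LYP-D3(BJ)/def2-SVP plus the class's median: the sum lay that near in eight of ten or more of the steps counted. With nothing added this step's barriers at B3LYP-D3(BJ)/def2-SVP and at ωB97M-V/def2-TZVP lie 7.3 kcal/mol apart; the sum with the median, 86.6 kcal/mol, is 2.3 kcal/mol off, outside the allowance. This step belongs to the 42 steps counted.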